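`FC(F)(F)c1cc(C(F)(F)F)cc(c1)COC[C@H](N1CCNCC1)c1ccc(C=C)[c:2]([CH:5]=[CH2:8])c1.C1CCC[CH:6]C1`

What are the barrier and the length of C8-C6 at the saddle for `FC(F)(F)c1cc(C(F)(F)F)cc(c1)COC[C@H](N1CCNCC1)c1ccc(C=C)[c:2]([CH:5]=[CH2:8])c1.C1CCC[CH:6]C1>>[CH:5]([c:2]1c(C=C)ccc([C@H](COCc2cc(cc(c2)C(F)(F)F)C(F)(F)F)N2CCNCC2)c1)[CH2:8][CH:6]1CCCCC1`?

On seeing the structures the forecaster reasoned that the radical centre C6 would attack the unsubstituted end C8, and that a benzylic radical delocalised through C2 would remain at C5. The change drawn is an attack of a carbon radical on the methylene end of a vinyl arene.

As drawn, C5 and C8 make up a vinyl group on ring atom C2, and a second vinyl group stands on the neighbouring ring carbon. The same ring carries a stereocentre bearing a piperazine ring and a side chain with a benzyl ether, whose own ring has two trifluoromethyl groups. C8-C6 forms, and C5-C8 becomes single.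

The forecaster argued that the step should be strongly exothermic, since a sigma bond would replace a pi bond and benzylic delocalisation would be gained. It reasoned that the transition state should therefore be early, with a long forming bond and an alkene only slightly pyramidalised. It pictured cyclohexyl as a fairly nucleophilic radical. It thought that the neighbouring vinyl group might slightly help stabilise the developing radical, and that a twist of the reacting vinyl group out of the ring plane would offset part of that benefit. The forecaster judged that the benzyl ether and the piperazine ring would have almost no direct electronic influence on C8. It judged the intrinsic barrier to be low. It reasoned that dispersion would hold the partners in contact beforehand, and that any contact lost at C8 would add a little to the barrier. Leaving out zero-point effects should also keep the value modest.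

Behind the geometries and energies stands a neural network potential named OrbMol v2. Gas-phase electronic energy is meant, counted from the partners' complex.

The calculation arrives at a 6.7 kcal/mol barrier. The blind guess of 7.0 kcal/mol for the barrier came out 0.3 kcal/mol too high. The step has a reaction energy that comes to -30.4 kcal/mol from start to end of the path. The barrier counts from one arrangement and conformer of the partners, and a lower one may exist.

Turning to the geometry, the reacting vinyl bond shows C5-C8 of length 1.33 Å in the path's first minimum, C5-C8 measuring 1.36 Å at the saddle and C5-C8 measuring 1.49 Å in the path's last minimum. The link from the ring to that vinyl group has C2-C5 at 1.48 Å at the start of the path, C2-C5 measuring 1.46 Å in the transition structure and C2-C5 measuring 1.40 Å at the end of the path. The new sigma bond shows C8-C6 of length 1.55 Å in the path's last minimum and C8-C6 measuring 2.33 Å at the saddle. The guess of 2.32 Å for C8-C6 ended up 0.01 Å too short. The potential aims to copy ωB97M-V/def2-TZVPD.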